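`COC(=O)[C:4]1=[C:8](C)[CH2:2][S@@:3](=O)[O:6][CH2:1]1>>COC(=O)[C:4]([C:8](C)=[CH2:2])=[CH2:1].O=[S:3]=[O:6]`

`C[C:8]1=[C:4](C2CCC2)[CH2:1][O:6][S@:3](=O)[CH2:2]1>>C[C:8]([C:4](C1CCC1)=[CH2:1])=[CH2:2].O=[S:3]=[O:6]`

Each of the two reactions drawn here, read from left to right, is a retro-hetero-Diels-Alder loss of sulfur dioxide from a sultine to a diene.

Same in both: a six-membered ring, read round as C1, O6, S3, C2, C8, C4 and back to C1. C1 and C2 are methylene carbons, C8 carries a methyl group, and S3 carries one further oxygen outside the ring. C4 and C8 share the ring's carbon-carbon double bond. The bond changes are also shared by the two members. C2-S3 breaks and C1-O6 breaks, which opens the ring and releases the sulfur unit. As drawn, no new bond joins two atoms that were unbonded. C2-C8 rises to a double bond, and so does C4-C1. C8-C4 drops to a single bond. O6-S3 rises to a double bond. The one change is the group on C4: an ester group joined through its carbonyl carbon in the methoxycarbonyl member, and a four-membered carbon ring joined through one ring carbon in the cyclobutyl member. That group stands on a carbon whose two ring bonds change order, and C4 is next to C1, an end of a breaking bond. Each member gives sulfur dioxide and an open-chain diene with methylene ends C1 and C2, the methyl group on C8 and the varied group on C4.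

Two barriers that lie 1.0 kcal/mol or less apart count as too close to call; the zero of both barriers is the reactant at its lowest located minimum; the barriers are given in electronic energy, in the gas phase; both levels use one set of geometries, optimised at B3LYP-D3(BJ)/def2-SVP.

The methoxycarbonyl member's barrier stands at 21.2 kcal/mol and the cyclobutyl member's at 22.5 kcal/mol at M06-2X/def2-TZVP: the two lie 1.3 kcal/mol apart, and the methoxycarbonyl member has the lower barrier.

The barriers at ωB97M-V/def2-TZVP are 20.9 kcal/mol for the methoxycarbonyl member and 21.7 kcal/mol for the cyclobutyl member: the two lie 0.8 kcal/mol apart, too close to call.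

The methoxycarbonyl member's barrier moves by -0.3 kcal/mol from M06-2X/def2-TZVP to ωB97M-V/def2-TZVP, the cyclobutyl member's by -0.8 kcal/mol; with its sign, as the cyclobutyl member's barrier less the methoxycarbonyl member's, the gap reads +1.3 kcal/mol and then +0.8 kcal/mol: a move of 0.5 kcal/mol.

Taking the counted pairs of the class together, 306 pairs of 266 reactions, 0.4 kcal/mol is the median size of a barrier's move and 0.3 kcal/mol that of a gap's; eight of ten gaps move by 0.5 kcal/mol or less; the order that is called at M06-2X/def2-TZVP, in 169 pairs, stands at ωB97M-V/def2-TZVP in 156, is turned round in none and is too close to call in 13; this pair is among those counted.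

Where a further pair of the class comes in, take the gap at M06-2X/def2-TZVP as the estimate of the gap at ωB97M-V/def2-TZVP, usually to within 0.5 kcal/mol; the barriers themselves move somewhat further: 0.4 kcal/mol in the median against 0.3 kcal/mol, less than twice as far; none of these numbers says how accurate either level is.

For this pair the gap's move is 0.5 kcal/mol: within the 0.5 kcal/mol that covers eight cases of ten; the order of the two is called at M06-2X/def2-TZVP and too close to call at ωB97M-V/def2-TZVP.

How often such an estimate holds was counted on some computed cases of the class; for further cases it may hold less often.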